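`COC(=O)C[CH:2](CC(=O)OC)[S:3][S@@:8](C)=[O:4]`

You have three bonds to make or break, H2-O4, H2-C2 and S3-S8, in this reaction: `COC(=O)C[CH:2](CC(=O)OC)[S:3][S@@:8](C)=[O:4]>>COC(=O)C[C:2](CC(=O)OC)=[S:3].C[S:8][OH:4]`. The step drawn here, read from left to right, is a syn elimination of a thiosulfinate over five centres, giving a thiocarbonyl compound and a sulfenic acid. What do you have on the left? One molecule, the thiosulfinate `COC(=O)C[CH:2](CC(=O)OC)[S:3][S@@:8](C)=[O:4]`. Its central carbon, C2, carries H2 and S3, along with two identical arms, each a methylene group ending in a methyl ester group. S3 is joined to S8, and S8 carries a methyl group and a double bond to O4. The configuration at S8 is defined as drawn. And on the right? Two molecules. The thiocarbonyl compound `COC(=O)C[C:2](=[S:3])CC(=O)OC` holds C2 and S3, and the sulfenic acid `C[S:8][OH:4]` holds S8, O4 and H2. Which bond is new on the product side? H2-O4, which makes O4 and H2 a hydroxyl group on S8. Which bonds are gone? You lose H2-C2, and you lose S3-S8, the link between the two sulfur atoms, and with that link the one molecule parts into two. What happens to the bonds that survive? C2-S3 rises to a double bond, and S8-O4 drops to a single bond. Where do the reacting atoms stand at the transition state? H2, C2, S3, S8 and O4 form a ring of five atoms. And the stereocentre? The sulfenic acid has none at S8. Both reaction energies are taken between the separate, relaxed molecules of the two sides, the reactant side's energy being taken off the product side's; throughout this class one molecule becomes two; a single level serves throughout, B3LYP-D3(BJ)/def2-SVP in the gas phase, for geometries and harmonic frequencies too. The electronic reaction energy of this step, 14.8 kcal/mol, becomes 12.0 kcal/mol with zero-point energy: the correction amounts to -2.8 kcal/mol. Splitting one molecule into two turns some vibrations into free motion; each vibration holds zero-point energy even at absolute zero, and the product side carries less of that energy. Class aside, over 8,144 computed steps in which one molecule becomes two, none larger than 24 non-hydrogen atoms, the middle one of the corrections is -3.8 kcal/mol; four in five stay between -5.0 kcal/mol and -2.4 kcal/mol; for a step whose class is not counted, that gives: electronic reaction energy less 3.8 kcal/mol, margin 1.4 kcal/mol. For the 83 steps counted in this class alone the correction has a median of -2.5 kcal/mol and spans -2.8 kcal/mol to -2.0 kcal/mol in four cases of five; the step told here stands at the lower end of that range. For a further step of the class: take 2.5 kcal/mol off its electronic reaction energy to obtain the one with zero-point energy; margin 0.5 kcal/mol (how far that range reaches from its median); neither margin says how accurate a reaction energy is at this level: each measures the spread of the correction. This step by the coarser rule: 11.0 kcal/mol, against 12.0 kcal/mol from the calculation, a gap of 1.0 kcal/mol, inside that rule's margin of 1.4 kcal/mol. Worked with the class's median, 14.8 kcal/mol less 2.5 kcal/mol comes to 12.3 kcal/mol, 0.3 kcal/mol from the computed 12.0 kcal/mol, inside the class's margin of 0.5 kcal/mol; the nearer estimate is the class's.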